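`O=C(c1ccc([C:8]#[N+:3][S-:6])cc1)C(F)(F)F.Br[C:9]#[CH:7]>>O=C(c1ccc(-[c:8]2[n:3][s:6][c:9](Br)[cH:7]2)cc1)C(F)(F)F`

`FC(F)c1ccc([C:8]#[N+:3][S-:6])cc1.Br[C:9]#[CH:7]>>FC(F)c1ccc(-[c:8]2[n:3][s:6][c:9](Br)[cH:7]2)cc1`

One class holds both reactions shown: taken from left to right as drawn, either one is a 1,3-dipolar cycloaddition of a nitrile sulfide to an alkyne.

Both reactions have the same alkyne on the left-hand side: bromoacetylene, whose carbon C9 carries the bromine and whose carbon C7 carries the hydrogen, the two joined by a triple bond. The other molecule on the left-hand side of each is a nitrile sulfide, an open chain of C8, N3 and S6, drawn with a triple bond C8-N3, a positive formal charge on N3 and a negative one on S6; C8 stands on a benzene ring. The right-hand side of each is a single molecule with a five-membered ring of C8, N3, S6, C9 and C7, and it has no formal charges. Two bonds are present there that the left-hand side lacks: C8-C7 and S6-C9 form, and these close the ring. No atom pair bonded on the left-hand side comes apart; C8-N3 and C7-C9, drawn triple on the left-hand side, are bonds of the ring on the right-hand side.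

The one group that is changed is the para substituent of the benzene ring: the trifluoroacetyl member carries a trifluoroacetyl group there, the difluoromethyl member a difluoromethyl group. On each side of each reaction, this group stands at the ring carbon para to the one bonded to C8. It is further off: on none of the atoms whose bonds change and next to none of them, with the benzene ring between it and C8.

In the solvent model no structure is relaxed again: reactants and products stand as optimised in the gas phase; a reaction energy is, for both members, the difference between the separate, relaxed molecules of the two sides, left-hand side subtracted from right-hand side; only the medium changes; the reaction energies stay electronic and at B3LYP-D3(BJ)/def2-SVP; lower means further towards the negative; at 1.0 kcal/mol or less apart, two reaction energies are too close to call.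

The reaction energies in the gas phase are -85.2 kcal/mol (the trifluoroacetyl member) and -84.7 kcal/mol (the difluoromethyl member); the two differ by 0.5 kcal/mol: too close to call.

The trifluoroacetyl member has a reaction energy of -82.3 kcal/mol in a conductor-like polarizable continuum model of acetonitrile, the difluoromethyl member one of -81.2 kcal/mol; the difference comes to 1.1 kcal/mol, and the lower value belongs to the trifluoroacetyl member.

Subtracting the trifluoroacetyl member's reaction energy from the difluoromethyl member's gives the energy of a formal exchange: the difluoromethyl member's reaction forwards, the trifluoroacetyl member's backwards.

The trifluoroacetyl member's reaction energy shifts by +2.9 kcal/mol between the gas phase and the conductor-like model of acetonitrile; the difluoromethyl member's shifts by +3.5 kcal/mol: the difference goes from +0.5 kcal/mol to +1.1 kcal/mol, a change of 0.6 kcal/mol.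

From 281 reactions of this class 363 pairs were formed and counted: 0.4 kcal/mol is the median size of a difference's change, 3.5 kcal/mol that of a reaction energy's shift; in eight pairs out of ten the change is 1.0 kcal/mol or less; for the 186 pairs that can be ranked in the gas phase, the ranking in the conductor-like model of acetonitrile is the same in 168, reversed in 6 and too close to call in 12; the pairs counted for the class include this pair.

For one more pair from the class, the difference in the conductor-like model of acetonitrile can be put equal to the one in the gas phase, a rule that is off by 1.0 kcal/mol or less eight times out of ten; the lower member stays the lower in 168 of 186 pairs that can be ranked; one reaction energy alone shifts by 3.5 kcal/mol in the median, at least double the 0.4 kcal/mol of a difference; the accuracy of the continuum model is not what these counts test.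

This pair's own difference changes by 0.6 kcal/mol between the two settings, within the rule's 1.0 kcal/mol; in the gas phase no lower member can be named, while in the conductor-like model of acetonitrile the trifluoroacetyl member lies lower.

How often such an estimate holds was counted on some computed cases of the class; for further cases it may hold less often.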